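`C[Si](C)(C)CC[S:5]C.N#C[CH2:9][Br:3]`

For anyone who wants this salt, the structures already say a lot. The sulfur S5 carries a methyl group on one side and, on the other, a two-carbon chain that ends in a trimethylsilyl group. The carbon C9 is a methylene carbon with two neighbours that matter: the cyano group and the bromine Br3. The step as drawn is `C[Si](C)(C)CC[S:5]C.N#C[CH2:9][Br:3]>>C[Si](C)(C)CC[S@+:5](C)[CH2:9]C#N.[Br-:3]`. The step drawn here, read from left to right, is a bimolecular alkylation of a sulfide by an alkyl halide to a sulfonium salt. The new bond is S5-C9 and the bond lost is C9-Br3. S5 carries no charge on the left of the arrow and a positive charge on the right, and Br3 leaves as bromide.

The forecaster reasoned that the cyano group would make C9 more electrophilic. The forecaster argued that this group should also support the partly bonded arrangement at the saddle. The forecaster judged bromide a good leaving group and the sulfur a well-matched partner for this carbon. The forecaster thought the silyl chain too remote to hinder the sulfur, and the small methyl group should not hinder it either. The surrounding medium would be expected to ease a polar transition state, and that should help to bring the barrier down. The forecaster pictured one motion, with the two bonds changing together. The path should then run in one stage through a single saddle. The forecaster concluded that the transition state would be central.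

For the energies that come next, barriers are counted from the complex of the two partners; unless something else is named they are given in electronic energy, in a conductor-like polarizable continuum model of acetonitrile, at B3LYP-D3(BJ)/ma-def2-SVP (with p functions on hydrogen); the geometries were optimised in that medium too. For how far each bond has moved, the bond orders are of Wiberg's kind, in the IAO basis.

The atoms to watch are S5, C9 and Br3: 4% into the stretch of the path in which the bonds change, the electronic energy at B3LYP-D3(BJ)/ma-def2-SVP (with p functions on hydrogen) in a conductor-like polarizable continuum model of acetonitrile stands at 3.4 kcal/mol above the complex of the two partners; S5-C9 is 2.91 Å long (bond order 0.06), C9-Br3 is 2.07 Å long (0.87).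

Where does the transition state lie? The transition state comes at 47% of the stretch of the path in which the bonds change. The blind forecast that the transition state would be central holds: judged by how far the bond changes have come at the transition state, 47% on average (under 40% early, over 60% late), the transition state is central; the per cent of the stretch says where it lies on the way, which is another measure.

Bond by bond, C9-Br3 is half changed at 44% of the stretch of the path in which the bonds change; S5-C9 is half changed at 56% of that stretch. The blind forecast that the two bonds would change together along the path has the numbers leaning against it: they put C9-Br3 ahead of S5-C9, though not by enough on every measure for a firm call.

How high is the climb? The calculation gives a barrier of 20.5 kcal/mol in electronic energy above the complex of the two partners at ωB97M-V/def2-TZVP//B3LYP-D3(BJ)/ma-def2-SVP (with p functions on hydrogen) in a conductor-like polarizable continuum model of acetonitrile. The path itself has a barrier of 12.2 kcal/mol in electronic energy above the complex of the two partners at B3LYP-D3(BJ)/ma-def2-SVP (with p functions on hydrogen) in a conductor-like polarizable continuum model of acetonitrile. The blind forecast of 14.0 kcal/mol for the barrier in electronic energy above the complex of the two partners at B3LYP-D3(BJ)/ma-def2-SVP (with p functions on hydrogen) in a conductor-like polarizable continuum model of acetonitrile came out 1.8 kcal/mol too high, which counts as a hit.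

As for the shape of the profile, the blind forecast that the path would run in one stage holds: the path has a single stage.

Look once more at S5-C9 and C9-Br3: 97% into the stretch of the path in which the bonds change, the electronic energy at B3LYP-D3(BJ)/ma-def2-SVP (with p functions on hydrogen) in a conductor-like polarizable continuum model of acetonitrile stands at 2.7 kcal/mol below the complex of the two partners; S5-C9 is 1.96 Å long (bond order 0.86), C9-Br3 is 2.97 Å long (0.05).

At 97% of that stretch the path is not yet at its end: the energy there lies 8.5 kcal/mol above the minimum at the product end of the path. The step as a whole comes with a -11.2 kcal/mol reaction energy in electronic energy between the minima at the two ends of the path at B3LYP-D3(BJ)/ma-def2-SVP (with p functions on hydrogen) in a conductor-like polarizable continuum model of acetonitrile.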